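Around the reacting atoms of `Clc1ccc(/[N:9]=[CH:7]/[C:1]2=[C:8]([CH3:5])CCC2)cc1>>Clc1ccc([NH:9]/[CH:7]=[C:1]2/CCC[C:8]2=[CH2:5])cc1`, the drawing has a para-chlorophenyl group on N9 and a methyl carbon, C5, on C8.

As drawn, from left to right, this step is a [1,5] sigmatropic shift of hydrogen from a methyl group, cis to the imine carbon and facing the lone pair of nitrogen, to the nitrogen of a 1-azadiene, giving a dienamine.

Notes on the reactant, `[CH3:5][C:8]1=[C:1](/[CH:7]=[N:9]/c2ccc(Cl)cc2)CCC1`: it is an imine, with N9 double-bonded to C7, and C7 carries one hydrogen and a single bond to C1. C1 and C8 are the two alkene carbons of a cyclopentene, and the atoms N9, C7, C1, C8 and C5 form an unbroken chain from the nitrogen to the methyl carbon. The carbocycle has five ring atoms, three of them methylene carbons. H5 is one of the three hydrogens on C5, and N9 carries no hydrogen in the reactant.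

The C5-H5 bond breaks and the H5-N9 bond forms. Along the chain, C7-N9 drops to a single bond, C1-C7 rises to a double bond, C8-C1 drops to a single bond and C5-C8 rises to a double bond. New in the product, `[CH2:5]=[C:8]1CCC/[C:1]1=[CH:7]/[NH:9]c1ccc(Cl)cc1`: N9 bears the former H5 as well as the aryl group, C5 is a methylene end with two hydrogens, and the ring carries two exocyclic double bonds on neighbouring carbons, C8 to C5 and C1 to C7.

Geometries from B3LYP-D3(BJ)/def2-SVP; on them electronic energies in the gas phase, barriers from the reactant at its lowest located minimum. The barrier of this step: 29.1 kcal/mol at B3LYP-D3(BJ)/def2-SVP; 33.5 kcal/mol at ωB97M-V/def2-TZVP; the move, +4.4 kcal/mol. Computed alike, 193 steps of its class show a median move of +4.1 kcal/mol; eight of ten are found in the span from +3.4 kcal/mol to +4.7 kcal/mol: this step lies inside that span. Add the class's median to a barrier at B3LYP-D3(BJ)/def2-SVP: in eight of ten or more of these steps the sum lay within 0.7 kcal/mol of the barrier at ωB97M-V/def2-TZVP; on a next step of the class allow for as much. Taken as it is, this step's barrier at B3LYP-D3(BJ)/def2-SVP misses the one at ωB97M-V/def2-TZVP by 4.4 kcal/mol; adding the median gives 33.2 kcal/mol and leaves 0.3 kcal/mol: within the allowance. This step is itself among the 193 steps counted.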